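In `C/[N:1]=[CH:8]/[C:7](C1CCC1)=[C:9](/C)[CH3:6]` the imine nitrogen N1 is double-bonded to C8, C8 is joined to C7, and C7 is double-bonded to C9, which bears the methyl carbon C6 and a second methyl group. C7 carries a cyclobutyl group. In `C/[N:1]=[CH:8]/[C:7](C(F)(F)F)=[C:9](/C)[CH3:6]` the same chain is drawn, and C7 carries a trifluoromethyl group instead. That group is the one change. The reaction as drawn is `C/[N:1]=[CH:8]/[C:7](C1CCC1)=[C:9](/C)[CH3:6]>>C[NH:1]/[CH:8]=[C:7](/C1CCC1)[C:9](C)=[CH2:6]`. H6 moves from C6 to N1: H6-C6 breaks and H6-N1 forms. C6-C9 rises to a double bond, C9-C7 drops to a single bond, C7-C8 rises to a double bond and C8-N1 drops to a single bond. The varied group stands on neither end of the moving hydrogen: C7 lies two bonds from C6 and two bonds from N1.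

The forecaster reasoned that the departing hydrogen would leave electron density on C6. It reasoned that this density would spread along the chain and gather in part on C7. A trifluoromethyl group on C7 should then stabilize the transition state by inductive withdrawal. The same group should also stabilize the product, and that should bring the barrier down further. The cyclobutyl group would destabilize any negative character at C7. The forecaster expected the trifluoromethyl member to have the lower barrier, and it guessed the size of the gap from a group acting at one remove by induction.

The setting, unless another is named: electronic energy, ωB97M-V/def2-TZVP//B3LYP-D3(BJ)/def2-SVP, the gas phase; a barrier is measured from the reactant at its lowest located minimum. The blind forecast that the trifluoromethyl member would have the lower barrier holds: the barrier in electronic energy above the reactant at its lowest located minimum at ωB97M-V/def2-TZVP//B3LYP-D3(BJ)/def2-SVP in the gas phase for the trifluoromethyl member, 25.5 kcal/mol, is lower than that for the cyclobutyl member, 27.7 kcal/mol. Set side by side, the barrier in electronic energy above the reactant at its lowest located minimum at ωB97M-V/def2-TZVP//B3LYP-D3(BJ)/def2-SVP in the gas phase of the trifluoromethyl member lies 2.2 kcal/mol below that of the cyclobutyl member. The blind forecast of 3.0 kcal/mol for the gap by which the trifluoromethyl member would lie below the other, both barriers taken in electronic energy above the reactant at its lowest located minimum at ωB97M-V/def2-TZVP//B3LYP-D3(BJ)/def2-SVP in the gas phase, came out 0.8 kcal/mol too large, which counts as a hit.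

Now the transition states. The bonds to ask about are H6-C6 and H6-N1. Bond orders are Wiberg bond orders in the IAO basis, at B3LYP-D3(BJ)/def2-SVP. At the transition state of the cyclobutyl member, H6-C6 and H6-N1 are about equally far along, and at the transition state of the trifluoromethyl member, H6-C6 and H6-N1 are about equally far along. Across the pair, the two members are about the same in the H6-N1 distance, the H6-C6 distance, the mean share of their change in bond order that the two forming and breaking bonds have made and the synchronicity, all at the transition state. The transition state is central in both members.

The step ends at `C=C(C)/C(=C\NC)C1CCC1` and at `C=C(C)/C(=C\NC)C(F)(F)F`. The reaction energy in electronic energy between the reactant and the product, each at its lowest located minimum at ωB97M-V/def2-TZVP//B3LYP-D3(BJ)/def2-SVP in the gas phase for the trifluoromethyl member, -1.6 kcal/mol, is lower than that for the cyclobutyl member, 1.4 kcal/mol. From the geometry optimisation itself, the barrier in electronic energy above the reactant at its lowest located minimum at B3LYP-D3(BJ)/def2-SVP in the gas phase for the trifluoromethyl member, 21.6 kcal/mol, is lower than that for the cyclobutyl member, 23.8 kcal/mol.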